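Notes to self, starting at the reactant end of the path, before any bond has started to change. The whole step as drawn: `C[C:1]#[N+:4][N-:6][C:5](c1cccc(C(F)(F)F)c1)=[O:9]>>C[c:1]1[n:4][n:6][c:5](-c2cccc(C(F)(F)F)c2)[o:9]1`. The step drawn here, read from left to right, is a ring closure of an N-acyl nitrile imine to a 1,3,4-oxadiazole.

Left side on its own: `C[C:1]#[N+:4][N-:6][C:5](=[O:9])c1cccc(C(F)(F)F)c1`. Walk along the chain atom by atom. C1 carries a methyl group and has a triple bond to N4. N4 is joined to N6 by a single bond, and N6 is joined to C5 by a single bond. C5 is a carbonyl carbon, with O9 as its double-bonded oxygen. The formal charges sit on the two nitrogens: plus on N4, minus on N6. Neither nitrogen carries a substituent, and the chain is open, with C1 at one end and O9 at the other.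

Right side: `Cc1nnc(-c2cccc(C(F)(F)F)c2)o1`. This is a five-membered ring made of two carbons, two adjacent nitrogens and one oxygen, with the oxygen between the two carbons. The formal charges are gone.

Now the bond changes, going from left to right. C1-O9 forms. It is the one new bond, and it joins the two ends of the chain, so a ring closes. No bond breaks outright in the drawings; the other changes are changes of order. Write the product ring with alternating bonds and the bookkeeping is easy to follow. C5-O9 drops to a single bond, which leaves O9 bonded to both C1 and C5. N6-C5 rises to a double bond. C1-N4, triple on the left, drops to a double bond. Three order changes and one new bond: that is all the drawings ask for.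

Then the groups at the reacting atoms. The methyl group stays on C1 from start to finish. C5 carries a phenyl ring, attached directly, and that ring has a trifluoromethyl group meta to the point of attachment. Both groups come through the step unchanged, and they end up on the two ring carbons on either side of O9.

At B3LYP-D3(BJ)/def2-SVP in the gas phase: electronic energies, counted from the minimum at the reactant end of the path; a bond's progress is the share made of its change in Wiberg bond order between the path's two ends. 7.1 kcal/mol is the barrier, -31.2 kcal/mol the reaction energy. The saddle point has C1-O9 at 2.31 Å (bond order 0.21). At the saddle point the forming bond has come 16% of its way; its class, 97 steps computed alike, has a median of 16%, with eight of ten from 15% to 17%: this step lies at that median. Of these steps the half with a reaction energy of -31.8 kcal/mol or under has its saddle points at a median of 16%, the other half at 16%: within a point of each other: in this class the two halves do not part; this step is of the less downhill half. Three classes computed alike, in the order of their median reaction energies, each with that median and with the median of how far the bonds have come at its saddle points: a 1,3-dipolar cycloaddition of a nitrile ylide to an alkyne, 69 steps: -89.7 kcal/mol, 17%; this step's class, 97 steps: -31.8 kcal/mol, 16%; an electrocyclic ring opening of a cyclobutenone to a vinylketene, 701 steps: -1.1 kcal/mol, 59%. On a next step of this step's class allow for one point to either side of the class's median: eight of ten or more of its steps lie within that. B3LYP-D3(BJ)/def2-SVP puts this step's reaction energy too high: on the same geometries ωB97M-V/def2-TZVP gives -39.3 kcal/mol. At ωB97M-V/def2-TZVP the median reaction energy for this step's class would be about -41 kcal/mol in place of -31.8 kcal/mol.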